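The forecaster reasoned on seeing `c1(C)ccc(cc1)[C@H]([N:6](CCC[CH2:3][Br:4])CCC)[C@@H](Oc1ccccc1)CO>>C(O)[C@H](Oc1ccccc1)[C@H](c1ccc(cc1)C)[N+:6]1(CCC)[CH2:3]CCC1.[Br-:4]` that the lone pair of N6 would attack C3 from the rear and push out bromide. The step is a displacement of bromide by an amine of the same chain, which closes a ring. In the reactant, N6 is a tertiary amine nitrogen bearing three groups: a propyl group, the chain that ends in C3 and Br4, and a carbon that carries a para-methylphenyl ring. The next carbon along carries a hydroxymethyl group and a phenoxy group. Two bonds change: N6-C3 forms and C3-Br4 breaks. The product has a positive nitrogen in a five-membered ring, and bromide stands apart as an anion.

The forecaster reasoned that a neutral molecule would have to part into a cation and an anion. It reasoned that in the gas phase nothing would ease this separation of charge, and that only the attraction within the ion pair would offset the cost. The forecaster judged that bromide would leave readily and that primary C3 would be easy to reach. The tether should bring N6 within reach of C3 for only a small loss of freedom. On the other side, the forecaster reasoned that the groups on N6 would make a fourth bond there costly. The nearby aryloxy group should also slightly weaken N6 as a nucleophile. The forecaster concluded that these points would balance out at one figure for the barrier. The forecaster reasoned that charge would have to build before the transition state, so C3-Br4 should be strongly stretched there and N6-C3 should be fairly short.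

OrbMol v2 (a neural network potential) yielded both geometries and energies. Energies are gas-phase free energy (298 K, 1 atm, Grimme's treatment of low modes), counted from the reactant-side minimum. For this step the computation returns a barrier of 28.4 kcal/mol. The blind guess of 24.0 kcal/mol for the barrier proved 4.4 kcal/mol too low. The step also carries a -1.1 kcal/mol reaction energy between the two end minima, where the products lie together as an ion pair. The path was followed from one initial conformer.

Now to the bonds, beginning on the bromine side. The reactant has C3-Br4 at 1.95 Å at the path's reactant end, and the saddle point has C3-Br4 at 2.52 Å at the saddle. The guess of 2.55 Å for C3-Br4 lay 0.03 Å too long. The Wiberg bond orders are those of GFN2-xTB. On that measure the saddle point shows C3-Br4 with a bond order of 0.52 in the transition structure and N6-C3 with a bond order of 0.36. On the nitrogen side, the product has N6-C3 of length 1.52 Å at the path's end, and the saddle point has an N6-C3 separation of 2.00 Å at the transition state. The guess of 2.05 Å for N6-C3 proved 0.05 Å too long. The potential stands in for ωB97M-V in def2-TZVPD.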